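`CO[C:4](=[O:1])[CH-:2][N+:7]#[C:9]CC(C)C`

Start with the bond that has to be made, C9-O1, and keep the drawing in front of you: `CO[C:4](=[O:1])[CH-:2][N+:7]#[C:9]CC(C)C>>CO[c:4]1[o:1][c:9](CC(C)C)[n:7][cH:2]1`. O1 is the carbonyl oxygen of the ester group, and C9 is the carbon that N7 holds by a triple bond, the one carrying the branched alkyl chain. No bond is drawn as breaking. What else changes in the drawing? C4-O1 drops to a single bond, C2-C4 rises to a double bond, and C9-N7 goes from triple to double. The minus on C2 and the plus on N7 are gone from the product. That product carries a five-membered ring, with the methoxy group still in place.

As drawn, from left to right, this step is a ring closure of a C-acyl nitrile ylide to an oxazole.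

So what do you want to know? How high is the barrier of this step? How does that height depend on the kind of energy you quote, on the method, on the medium? And where does the step end? Before any number you need a convention. Here the level is ωB97M-V/def2-TZVP//B3LYP-D3(BJ)/def2-SVP in the gas phase, energies are told in electronic energy and a barrier is measured from the reactant at its lowest located minimum, save where something else is named. From that starting point, the calculation finds a barrier that comes to 6.2 kcal/mol in electronic energy above the reactant at its lowest located minimum at ωB97M-V/def2-TZVP//B3LYP-D3(BJ)/def2-SVP in the gas phase. Hold on to that value: the same saddle point can be quoted in several other ways.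

Take the kinds of energy one at a time, beginning from this bare electronic energy. Zero-point energy is the vibrational energy that a molecule keeps even at absolute zero. Include it, and the saddle point carries a barrier that comes to 5.9 kcal/mol in electronic energy with zero-point energy above the reactant at its lowest located minimum at ωB97M-V/def2-TZVP//B3LYP-D3(BJ)/def2-SVP in the gas phase. What does enthalpy make of it? You get a barrier that comes to 5.3 kcal/mol in enthalpy above the reactant at its lowest located minimum at ωB97M-V/def2-TZVP//B3LYP-D3(BJ)/def2-SVP in the gas phase. And free energy? Here the saddle point stands at a barrier that comes to 6.7 kcal/mol in free energy (harmonic, 1 atm) above the reactant at its lowest located minimum at ωB97M-V/def2-TZVP//B3LYP-D3(BJ)/def2-SVP in the gas phase. Now change how the low modes are handled, and you arrive at a barrier that comes to 6.5 kcal/mol in free energy (low modes after Grimme, 1 atm) above the reactant at its lowest located minimum at ωB97M-V/def2-TZVP//B3LYP-D3(BJ)/def2-SVP in the gas phase. Last comes the standard state, which you can switch: the pair of values is a barrier that comes to 6.7 kcal/mol in free energy (harmonic, 1 M) above the reactant at its lowest located minimum at ωB97M-V/def2-TZVP//B3LYP-D3(BJ)/def2-SVP in the gas phase and a barrier that comes to 6.5 kcal/mol in free energy (low modes after Grimme, 1 M) above the reactant at its lowest located minimum at ωB97M-V/def2-TZVP//B3LYP-D3(BJ)/def2-SVP in the gas phase.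

Now freeze the geometries and change only the method used on them. How high is the same saddle point with each method? The barrier in electronic energy above the reactant at its lowest located minimum in the gas phase, always with the saddle point and the minima on both sides as optimised at B3LYP-D3(BJ)/def2-SVP, comes to 8.8 kcal/mol at B3LYP-D3(BJ)/def2-SVP, 7.7 kcal/mol at B3LYP-D3(BJ)/6-31G(d), 8.5 kcal/mol at M06-2X/6-31G(d), 8.2 kcal/mol at ωB97X-D/def2-TZVP and 6.2 kcal/mol at ωB97M-V/def2-TZVP. Each of these can be held against the geometry's own level. Take the method that shares its functional: set against B3LYP-D3(BJ)/def2-SVP, B3LYP-D3(BJ)/6-31G(d)//B3LYP-D3(BJ)/def2-SVP lowers the barrier, counted from the reactant at its lowest located minimum, by 1.1 kcal/mol; both barriers are in electronic energy in the gas phase. Next, set against B3LYP-D3(BJ)/def2-SVP, M06-2X/6-31G(d)//B3LYP-D3(BJ)/def2-SVP moves the barrier, counted from the reactant at its lowest located minimum, by 0.3 kcal/mol: the two values count as about the same; both barriers are in electronic energy in the gas phase. For the third comparison, set against B3LYP-D3(BJ)/def2-SVP, ωB97X-D/def2-TZVP//B3LYP-D3(BJ)/def2-SVP moves the barrier, counted from the reactant at its lowest located minimum, by 0.6 kcal/mol: the two values count as about the same; both barriers are in electronic energy in the gas phase.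

What about the medium? You have two solvents here, each with two continuum models. The barrier, counted from the reactant at its lowest located minimum, rises by 1.2 kcal/mol on the way from the gas phase into a conductor-like polarizable continuum model of acetonitrile, at B3LYP-D3(BJ)/def2-SVP, in electronic energy, and the barrier, counted from the reactant at its lowest located minimum, rises by 1.2 kcal/mol on the way from the gas phase into the SMD (solvation model based on density) continuum model of acetonitrile, at B3LYP-D3(BJ)/def2-SVP, in electronic energy. The other solvent comes next: the barrier, counted from the reactant at its lowest located minimum, moves by 0.6 kcal/mol on the way from the gas phase into a conductor-like polarizable continuum model of toluene, at B3LYP-D3(BJ)/def2-SVP, in electronic energy: the two values count as about the same, and the barrier, counted from the reactant at its lowest located minimum, moves by 1.0 kcal/mol on the way from the gas phase into the SMD (solvation model based on density) continuum model of toluene, at B3LYP-D3(BJ)/def2-SVP, in electronic energy: the two values count as about the same.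

Where does the step lead? The step shows a -18.9 kcal/mol reaction energy in electronic energy between the minima at the two ends of the path at B3LYP-D3(BJ)/def2-SVP in the gas phase. It also shows a -26.9 kcal/mol reaction energy in electronic energy between the minima at the two ends of the path at ωB97M-V/def2-TZVP//B3LYP-D3(BJ)/def2-SVP in the gas phase.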